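`C1CC[CH:9]=[N+:7]([O-:5])C1.C[C:8]#[C:4]CO>>C[C:8]1=[C:4](CO)[O:5][N:7]2CCCC[C@H:9]21`

`C1CC[CH:9]=[N+:7]([O-:5])C1.CS[C:4]#[C:8]C>>CS[C:4]1=[C:8](C)[C@H:9]2CCCC[N:7]2[O:5]1`

The two reactions shown share their class: either one, taken from left to right as drawn, is a 1,3-dipolar cycloaddition of a nitrone to an alkyne.

In the hydroxymethyl member and the methylthio member alike, the nitrone on the left-hand side is a six-membered ring in which N7 bears a formal positive charge, O5 bears a formal negative charge, and a double bond joins C9 to N7. Its partner on that side is an alkyne with a methyl group on C8 and a triple bond between C8 and C4. The right-hand side of each reaction is a single bicyclic molecule: a new five-membered ring of O5, N7, C9, C8 and C4 shares the N7-C9 bond with the six-membered ring. Two bonds are new there, C9-C8 and O5-C4. C9-N7 drops to a single bond, C8-C4 is a double bond on this side, and the formal charges are gone. The one group changed stands on C4: the hydroxymethyl member has a hydroxymethyl group there, bonded through its methylene carbon, and the methylthio member has a methylthio group, bonded through its sulfur atom. On the left-hand side this group sits on the alkyne carbon C4. On the right-hand side it sits on that same atom, now a ring carbon bonded to O5, and thus directly on an atom whose bonds change.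

Neither the kind of energy nor the level changes: each number is an electronic reaction energy at B3LYP-D3(BJ)/def2-SVP; reactants and products keep their gas-phase structures, and the solvent model is applied to these in a single-point calculation; right-hand side less left-hand side, taken between the separate, relaxed molecules of the two sides: that is either member's reaction energy; lower means further towards the negative; at 1.0 kcal/mol or less apart, two reaction energies are too close to call.

Taken in the gas phase, the reaction energy is -48.1 kcal/mol in the hydroxymethyl member's case and -47.0 kcal/mol in the methylthio member's; the hydroxymethyl member's reaction energy is the lower of the two, by 1.1 kcal/mol.

The hydroxymethyl member has a reaction energy of -44.5 kcal/mol in a conductor-like polarizable continuum model of toluene, the methylthio member one of -43.6 kcal/mol, 0.9 kcal/mol from each other: no lower member is named.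

The difference, the methylthio member's reaction energy less the hydroxymethyl member's, is what a formal exchange would cost or give: the methylthio member's reaction forwards together with the hydroxymethyl member's backwards.

From the gas phase to the conductor-like model of toluene, +3.6 kcal/mol is the shift of the hydroxymethyl member's reaction energy and +3.4 kcal/mol that of the methylthio member's; the difference between the two changes by 0.2 kcal/mol, from +1.1 kcal/mol to +0.9 kcal/mol.

For this class the count runs over 301 pairs, which draw on 307 reactions: one reaction energy shifts by 2.9 kcal/mol and a pair's difference by 0.2 kcal/mol (median sizes); in eight pairs out of ten the difference changes by 0.5 kcal/mol at most; 193 pairs can be ranked in the gas phase, and in the conductor-like model of toluene the ranking is unchanged in 183, reversed in none and lost, as too close, in 10; that count includes this pair.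

Given a further pair from this class, the difference in the conductor-like model of toluene can be put equal to the one in the gas phase, a rule that is off by 0.5 kcal/mol or less eight times out of ten; the lower member stays the lower in 183 of 193 pairs that can be ranked; single reaction energies are shifted at least twice as much, 2.9 kcal/mol against 0.2 kcal/mol in the median; the counts compare one setting with the other and give no verdict on the continuum model.

In this pair the difference changes by 0.2 kcal/mol, within the rule's 0.5 kcal/mol; the ranking that can be given in the gas phase, with the hydroxymethyl member lower, is too close to call in the conductor-like model of toluene.

How often such an estimate holds was counted on some computed cases of the class; for further cases it may hold less often.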